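How can one saddle point have several barriers, and what do I quote when someone asks for the barrier of a step?

Let us start with the drawing and leave the energies aside for a moment: `C[Si:4]Br.C1CC1[SiH3:7]>>C[Si@H:4](Br)[SiH2:7]C1CC1`. On the left, Si4 carries a methyl group and a bromine atom, and those two groups are its only neighbours. The second molecule contains a three-membered carbon ring. That ring is attached to Si7, which also holds H7 and two further hydrogens. Compare the two sides and you can read off the changes: the bond Si4-Si7 forms, the bond Si4-H7 forms, and Si7-H7 breaks.

As drawn, from left to right, this step is an insertion of a silylene into the Si-H bond of a hydrosilane. The silylene in this step bears a bromine atom on its silicon.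

Now your question. A barrier is a difference between two energies, and the saddle point supplies one end of it. So what supplies the other end? How high is the climb from there? What happens to the number when the energy method changes, and when a surrounding medium is added?

We need a convention before any height, and here it is: unless the sentence names something else, read every energy as electronic energy at ωB97M-V/def2-TZVP on geometries from B3LYP-D3(BJ)/def2-SVP in the gas phase and every barrier as measured from the separated molecules. On that footing, the calculation finds a barrier of 3.0 kcal/mol at ωB97M-V/def2-TZVP//B3LYP-D3(BJ)/def2-SVP in the gas phase, in electronic energy, above the separated molecules.

Take the starting point next. The two partners also form a complex, and that minimum offers a second zero. Taken from there, this saddle point carries a barrier of 9.4 kcal/mol at ωB97M-V/def2-TZVP//B3LYP-D3(BJ)/def2-SVP in the gas phase, in electronic energy, above the complex of the two partners. How far apart do the two zeros lie? Counted from the complex of the two partners the barrier in electronic energy at B3LYP-D3(BJ)/def2-SVP in the gas phase is 9.0 kcal/mol higher than counted from the separated molecules. Keep basis-set superposition in mind: with a double-zeta basis, partners that sit close use each other's basis functions, so the complex and the saddle point both come out a few kcal/mol too low relative to the separated molecules.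

Then comes the level of theory. Here the structures stay as they are and only the energy evaluation is replaced. Keeping the structures of the saddle point and of the minima on both sides as B3LYP-D3(BJ)/def2-SVP gave them, the barrier in electronic energy above the separated molecules in the gas phase is 3.6 kcal/mol at B3LYP-D3(BJ)/def2-SVP, 4.5 kcal/mol at B3LYP-D3(BJ)/6-31G(d), 2.7 kcal/mol at B3LYP-D3(BJ)/def2-TZVP, 4.3 kcal/mol at M06-2X/6-31G(d) and 3.0 kcal/mol at ωB97M-V/def2-TZVP. Each replacement can also be set against the level that produced the geometries. Take one change of basis set: going from B3LYP-D3(BJ)/def2-SVP to B3LYP-D3(BJ)/6-31G(d)//B3LYP-D3(BJ)/def2-SVP, in electronic energy in the gas phase, moves the barrier, counted from the separated molecules, by 0.9 kcal/mol: the two values count as about the same. Now take another: going from B3LYP-D3(BJ)/def2-SVP to B3LYP-D3(BJ)/def2-TZVP//B3LYP-D3(BJ)/def2-SVP, in electronic energy in the gas phase, moves the barrier, counted from the separated molecules, by 0.9 kcal/mol: the two values count as about the same. A change of functional and basis set at once is the third case: going from B3LYP-D3(BJ)/def2-SVP to M06-2X/6-31G(d)//B3LYP-D3(BJ)/def2-SVP, in electronic energy in the gas phase, moves the barrier, counted from the separated molecules, by 0.7 kcal/mol: the two values count as about the same.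

Last comes the surrounding medium, with two continuum models for each of two solvents. In the first solvent, at B3LYP-D3(BJ)/def2-SVP, in electronic energy, a conductor-like polarizable continuum model of acetonitrile in place of the gas phase moves the barrier, counted from the separated molecules, by 0.0 kcal/mol: the two values count as about the same. With its second model, at B3LYP-D3(BJ)/def2-SVP, in electronic energy, the SMD (solvation model based on density) continuum model of acetonitrile in place of the gas phase moves the barrier, counted from the separated molecules, by 0.4 kcal/mol: the two values count as about the same. In the other solvent, at B3LYP-D3(BJ)/def2-SVP, in electronic energy, a conductor-like polarizable continuum model of toluene in place of the gas phase moves the barrier, counted from the separated molecules, by 0.0 kcal/mol: the two values count as about the same. For the remaining model, at B3LYP-D3(BJ)/def2-SVP, in electronic energy, the SMD (solvation model based on density) continuum model of toluene in place of the gas phase moves the barrier, counted from the separated molecules, by 0.6 kcal/mol: the two values count as about the same.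

Where does the step lead? The product is `C[Si@H:4](Br)[SiH2:7]C1CC1`, in which Si4 holds the methyl group, the bromine atom, the former H7 and Si7. The path shows a -35.5 kcal/mol reaction energy at B3LYP-D3(BJ)/def2-SVP in the gas phase, in electronic energy, between the minima at the two ends of the path. The step ends with a -36.6 kcal/mol reaction energy at ωB97M-V/def2-TZVP//B3LYP-D3(BJ)/def2-SVP in the gas phase, in electronic energy, between the minima at the two ends of the path.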